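`C[C:2]#[N+:3][CH2-:5].O=[N+]([O-])c1ccc([C:9]#[CH:7])cc1`

Two bonds have to be made, C2-C9 and C5-C7, and no bond has to break outright; here is the step as drawn: `C[C:2]#[N+:3][CH2-:5].O=[N+]([O-])c1ccc([C:9]#[CH:7])cc1>>C[C:2]1=[N:3][CH2:5][CH:7]=[C:9]1c1ccc([N+](=O)[O-])cc1`. What do you see on the left? C5 is a methylene end with a formal negative charge, N3 carries the formal positive charge, and C2 bears a methyl group. In the other partner, C7 is the terminal carbon of the alkyne and C9 carries the benzene ring with its nitro group. C9-C7 is a triple bond on the left and a double bond on the right, and so is C2-N3. Join C2 to C9 and C5 to C7, and you have a ring of five atoms: C2, N3, C5, C7 and C9. The step drawn here, read from left to right, is a 1,3-dipolar cycloaddition of a nitrile ylide to an alkyne.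

Where do the structures come from? The saddle point and the minima on both sides were optimised at B3LYP-D3(BJ)/def2-SVP, and each other level here is a single point on those geometries. Two questions are open for you. How high is the barrier at each level? And how far does the number differ from one level to another?

Now the convention for the energies. The setting, unless another is named: electronic energy, B3LYP-D3(BJ)/def2-SVP, the gas phase, with a barrier measured from the separated molecules.

Start with the shifts, taking first the level that keeps the basis set. Going from B3LYP-D3(BJ)/def2-SVP to ωB97X-D/def2-SVP//B3LYP-D3(BJ)/def2-SVP, in electronic energy in the gas phase, raises the barrier, counted from the separated molecules, by 2.5 kcal/mol. Now take the level that changes the basis set as well. Going from B3LYP-D3(BJ)/def2-SVP to ωB97M-V/def2-TZVP//B3LYP-D3(BJ)/def2-SVP, in electronic energy in the gas phase, raises the barrier, counted from the separated molecules, by 4.0 kcal/mol.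

And the barriers themselves? The geometry's own level gives a 1.2 kcal/mol barrier above the separated molecules, in electronic energy at B3LYP-D3(BJ)/def2-SVP in the gas phase. The first single point comes to a 3.7 kcal/mol barrier above the separated molecules, in electronic energy at ωB97X-D/def2-SVP//B3LYP-D3(BJ)/def2-SVP in the gas phase. The second stands at a 5.2 kcal/mol barrier above the separated molecules, in electronic energy at ωB97M-V/def2-TZVP//B3LYP-D3(BJ)/def2-SVP in the gas phase.

Now count from the complex of the two partners. There the calculation shows a 6.7 kcal/mol barrier above the complex of the two partners, in electronic energy at B3LYP-D3(BJ)/def2-SVP in the gas phase. Counted from the complex of the two partners the barrier in electronic energy at B3LYP-D3(BJ)/def2-SVP in the gas phase is 5.5 kcal/mol higher than counted from the separated molecules. Keep basis-set superposition in mind: with a double-zeta basis, partners that sit close use each other's basis functions, so the complex and the saddle point both come out a few kcal/mol too low relative to the separated molecules.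

What about the two ends of the step, taken in the same order of levels? The calculation puts the step at a reaction energy of -92.6 kcal/mol between the separate, relaxed molecules of the two sides, in electronic energy at B3LYP-D3(BJ)/def2-SVP in the gas phase. The first single point has a reaction energy of -101.0 kcal/mol between the separate, relaxed molecules of the two sides, in electronic energy at ωB97X-D/def2-SVP//B3LYP-D3(BJ)/def2-SVP in the gas phase. The second comes to a reaction energy of -96.6 kcal/mol between the separate, relaxed molecules of the two sides, in electronic energy at ωB97M-V/def2-TZVP//B3LYP-D3(BJ)/def2-SVP in the gas phase.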